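In `C[C:7](=O)[NH:5][CH:1](C)[OH:2]` the nitrogen N5 stands between two carbons and carries one hydrogen of its own. On one side lies C7, the carbonyl carbon of an amide, with its doubly bonded oxygen and a methyl group. On the other side lies C1, which bears a hydroxyl group through O2, a methyl group and one hydrogen, so one carbon holds both a nitrogen and an oxygen. The reaction as drawn is `C[C:7](=O)[NH:5][CH:1](C)[OH:2]>>[H]/[N:5]=[CH:1]/C.C[C:7](=O)[OH:2]`. A carbon-oxygen bond forms, a carbon-nitrogen bond breaks, a carbon-oxygen bond breaks and a carbon-nitrogen single bond becomes a double bond: this pattern the step shares with the other members of its class, steps that start from one molecule, all from two public data sets, all recomputed at one level. The class takes in which changing bonds share an atom and leaves out all else in a structure; in size the members go up to 10 non-hydrogen atoms. The starting molecule is an open chain, an amide whose nitrogen also belongs to a hemiaminal at C1. Four atoms carry all the changes: C1, N5, C7 and O2. At O2, C1-O2 breaks and C7-O2 forms. At C7, N5-C7 breaks, and the one molecule becomes two. Between N5 and C1, C1-N5 rises to a double bond. At the saddle point the reacting atoms C1, N5, C7 and O2 form a ring of four atoms. What is new in the products is one bond in each. In acetic acid, `C[C:7](=O)[OH:2]`, C7 now bears O2 as its hydroxyl oxygen, and O2 bears C7 and its hydrogen. In the imine `[H]/[N:5]=[CH:1]/C`, C1 now bears N5 through a double bond, and N5 bears C1 and its hydrogen. In this class one molecule passes through the saddle point; level, geometries and harmonic frequencies: B3LYP-D3(BJ)/def2-SVP; an ideal gas, 298.15 K, 1 atm; barriers count from the minimum at the reactant end of the path. A Gibbs free energy of activation adds to the electronic barrier the changes in zero-point energy, thermal enthalpy and, times minus the temperature, entropy. This step's barrier goes from 61.8 kcal/mol in electronic energy to 59.7 kcal/mol in free energy: by -2.1 kcal/mol. Among 134 steps of this class the correction runs from -4.4 kcal/mol to -1.5 kcal/mol in four cases of five, with -2.9 kcal/mol as its median; the step told here lies inside that range. The rule to carry over: electronic barrier less 2.9 kcal/mol gives the barrier in free energy, within 1.5 kcal/mol for at least four in five counted steps. Checked on this step itself: 58.9 kcal/mol from the rule, 59.7 kcal/mol from the calculation, a distance of 0.8 kcal/mol, inside the margin.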